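`Fc1ccc([N:3]=[N+:4]=[N-:6])cc1.C[C:5]#[C:7]c1ccccn1`

Question: what happens to the barrier and to the transition state of the cycloaddition of a fluorophenyl azide onto a methyl alkyne when the group on C7 is changed from 2-pyridyl to (methoxycarbonyl)methyl?

The 2-pyridyl member is drawn as `Fc1ccc([N:3]=[N+:4]=[N-:6])cc1.C[C:5]#[C:7]c1ccccn1>>C[c:5]1[n:3](-c2ccc(F)cc2)[n:4][n:6][c:7]1-c1ccccn1`. The (methoxycarbonyl)methyl member is drawn as `Fc1ccc([N:3]=[N+:4]=[N-:6])cc1.COC(=O)C[C:7]#[C:5]C>>COC(=O)C[c:7]1[n:6][n:4][n:3](-c2ccc(F)cc2)[c:5]1C`. In both drawings the fluorophenyl ring sits on N3, N4 stands in the middle of the azide, and N6 is its terminal atom. The alkyne carries a methyl group on C5 in both. The two bonds N3-C5 and N6-C7 form, and a five-membered ring closes. The change therefore sits directly on a reacting atom, C7, which gains a bond. In one member a carbon of the pyridine ring is bonded straight to C7. In the other a methylene stands between C7 and the ester group, and everything else is identical.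

The forecaster reasoned that the methylene would insulate the ester from the triple bond. It reasoned that this alkyne would then act as an unactivated one. The forecaster expected the pyridine ring to conjugate with the triple bond and to lower the alkyne acceptor orbital. The forecaster thought that this would strengthen the interaction with the azide. The forecaster judged that the forming ring would stay conjugated with the pyridine. The forecaster concluded that the 2-pyridyl member would have the lower barrier, and it guessed a definite gap between the two members.

Unless the sentence names something else, read every energy as electronic energy at ωB97M-V/def2-TZVP on geometries from B3LYP-D3(BJ)/def2-SVP in the gas phase and every barrier as measured from the separated molecules. On the direction of the effect, the blind forecast that the 2-pyridyl member would have the lower barrier does not hold: the barrier in electronic energy above the separated molecules at ωB97M-V/def2-TZVP//B3LYP-D3(BJ)/def2-SVP in the gas phase for the 2-pyridyl member, 20.7 kcal/mol, is higher than that for the (methoxycarbonyl)methyl member, 18.8 kcal/mol. The blind forecast of 3.0 kcal/mol for the gap by which the 2-pyridyl member would lie below the other, both barriers taken in electronic energy above the separated molecules at ωB97M-V/def2-TZVP//B3LYP-D3(BJ)/def2-SVP in the gas phase, came out 4.9 kcal/mol too large. Between the two members, the barrier in electronic energy above the separated molecules at ωB97M-V/def2-TZVP//B3LYP-D3(BJ)/def2-SVP in the gas phase of the 2-pyridyl member lies 1.9 kcal/mol above that of the (methoxycarbonyl)methyl member.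

Now the transition states. By bond order is meant the Wiberg bond order in the IAO basis, by charge the IAO charge, at B3LYP-D3(BJ)/def2-SVP. The varied group stands on C7. The bond to ask about next is therefore N6-C7. In the optimised structures, N6-C7 at the transition state of the 2-pyridyl member, 2.18 Å, is longer than that bond at the transition state of the (methoxycarbonyl)methyl member, 2.13 Å. The other forming bond is N3-C5, and the charges on the reacting atoms belong beside it. The two members are about the same in the N3-C5 distance, the charge on N3, the charge on N6, the charge on C5 and the charge on C7, all at the transition state.

Each member then has its own pair of distances. Within the 2-pyridyl member, N3-C5 at the transition state of the 2-pyridyl member, 2.31 Å, is longer than N6-C7, 2.18 Å, and at the transition state of the 2-pyridyl member, N6-C7 and N3-C5 are about equally far along. Within the (methoxycarbonyl)methyl member, N6-C7 at the transition state of the (methoxycarbonyl)methyl member, 2.13 Å, is shorter than N3-C5, 2.33 Å. On the position along the path, the transition state is early in both members.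

At the product end of the step, the reaction energy in electronic energy between the separate, relaxed molecules of the two sides at ωB97M-V/def2-TZVP//B3LYP-D3(BJ)/def2-SVP in the gas phase for the (methoxycarbonyl)methyl member, -73.6 kcal/mol, is higher than that for the 2-pyridyl member, -75.2 kcal/mol. Finally, the barrier in electronic energy above the separated molecules at B3LYP-D3(BJ)/def2-SVP in the gas phase for the 2-pyridyl member, 14.8 kcal/mol, is higher than that for the (methoxycarbonyl)methyl member, 12.9 kcal/mol.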